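A: Read the chloro member as drawn, `C/[N:7]=[C:1](/[O:4][c:3]1ccc(Cl)cc1)C(F)(F)F`. C1 carries the trifluoromethyl group and is double-bonded to N7, N7 carries a methyl group, and O4 joins C1 to the ring at C3.

B: And what must happen to it?

A: The product is `C[N:7]([C:1](=[O:4])C(F)(F)F)[c:3]1ccc(Cl)cc1`. C3-N7 forms and C3-O4 breaks. In the same step C1-N7 drops to a single bond and O4-C1 rises to a double bond.

B: Where is the one change?

A: On the ring, para to C3. The formyl member, `C/N=C(/Oc1ccc(C=O)cc1)C(F)(F)F`, has a formyl group where the other has a chloro group. The group stands further off from the reacting atoms, on neither an atom that changes its bonds nor a neighbour of one.

B: What would one expect from the structures alone?

A: The forecaster pictured the lone pair on N7 adding to C3 with negative charge spreading into the ring. It reasoned that this charge would collect at the para position among others. It argued that the formyl carbonyl would take up that charge directly, while the chloro group should do so only weakly. The forecaster thought that the departing oxygen would also leave the formyl ring more readily. The forecaster expected the formyl member to have the lower barrier, and it guessed a figure for the gap. What follows is electronic energy at ωB97M-V/def2-TZVP on geometries from B3LYP-D3(BJ)/def2-SVP in the gas phase wherever nothing else is named, with each barrier counted from the reactant at its lowest located minimum. On the direction of the difference: the blind forecast that the formyl member would have the lower barrier holds: the barrier in electronic energy above the reactant at its lowest located minimum at ωB97M-V/def2-TZVP//B3LYP-D3(BJ)/def2-SVP in the gas phase for the formyl member, 40.4 kcal/mol, is lower than that for the chloro member, 43.8 kcal/mol. The blind forecast of 4.0 kcal/mol for the gap by which the formyl member would lie below the other, both barriers taken in electronic energy above the reactant at its lowest located minimum at ωB97M-V/def2-TZVP//B3LYP-D3(BJ)/def2-SVP in the gas phase, came out 0.6 kcal/mol too large, which counts as a hit.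

B: Put the two members side by side for me.

A: Between the members, the barrier in electronic energy above the reactant at its lowest located minimum at ωB97M-V/def2-TZVP//B3LYP-D3(BJ)/def2-SVP in the gas phase of the chloro member lies 3.4 kcal/mol above that of the formyl member.

B: Now the transition states. The varied group is on the ring that holds C3. The next bond to ask about is C3-O4. How far has it come in each member?

A: By bond order is meant the Wiberg bond order in the IAO basis, at B3LYP-D3(BJ)/def2-SVP. C3-O4 has made 43% of its change in bond order at the transition state of the formyl member, and C3-O4 has made 48% of its change in bond order at the transition state of the chloro member.

B: And C3-N7, the forming bond?

A: The two members are about the same in the mean share of their change in bond order that the two forming and breaking bonds have made and the share of its change in bond order that C3-N7 has made, all at the transition state. At the transition state of the chloro member, C3-O4 and C3-N7 are about equally far along.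

B: How evenly do the bonds change across the whole step?

A: The synchronicity at the transition state of the formyl member, 0.92, is smaller than that at the transition state of the chloro member, 0.98. As for the place on the path, the transition state is central in both members.

B: Where does each step end?

A: Both members run on to their products, and the reaction energy in electronic energy between the separate, relaxed molecules of the two sides at ωB97M-V/def2-TZVP//B3LYP-D3(BJ)/def2-SVP in the gas phase for the formyl member, -20.2 kcal/mol, is higher than that for the chloro member, -21.4 kcal/mol.

B: And the barriers at the level used for the geometries?

A: The barrier in electronic energy above the reactant at its lowest located minimum at B3LYP-D3(BJ)/def2-SVP in the gas phase for the formyl member, 41.2 kcal/mol, is lower than that for the chloro member, 43.9 kcal/mol.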